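A: How much does it take for this open chain to snap shut into a ring?

B: Let me put one pointed question in front of that: how close must the two ends of the chain come before the path turns toward the ring? Start with the drawing: `C/[N:7]=[C:5](\C)[CH-:9][N+:6]#[C:8]c1cccc(Cl)c1>>C[n:7]1[c:5](C)[cH:9][n:6][c:8]1-c1cccc(Cl)c1`.

The step drawn here, read from left to right, is a ring closure of a C-imidoyl nitrile ylide to an imidazole.

Read the chain atom by atom. N7 carries a methyl group and is double-bonded to C5. C5 carries a second methyl group and is joined to C9, the carbon with one hydrogen and the formal negative charge. C9 is bonded to N6, which has the formal positive charge and a triple bond to C8. C8 bears the chlorine-substituted phenyl ring. The chain ends are therefore N7 and C8.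

The imidazole of the product is a five-membered ring. C8-N7 is the one new bond, and no bond breaks. In a drawing of that ring with alternating bonds, C9-C5 gains double-bond character, C8-N6 drops from a triple to a double bond and C5-N7 drops to a single bond.

So what does the top of the path look like? The bond orders are of Wiberg's kind, in the IAO basis and the charges are IAO charges, at B3LYP-D3(BJ)/def2-SVP. The optimised saddle point has C8-N7 at 2.75 Å at the transition state, and the closed ring has C8-N7 at 1.39 Å at the product end of the path.

How far has the new bond come there? The two ends share C8-N7 with a bond order of 0.12 at the transition state. C8-N7 has made 4% of its change in bond order. The transition state is early. Around the chain, the saddle point holds C9-C5 with a bond order of 1.17 at the transition state, C8-N6 with a bond order of 2.20 and C5-N7 with a bond order of 1.69.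

What do the two ends carry as they meet? For the carbon end the calculation has a charge of 0.04 e on C8 at the reactant end of the path and a charge of 0.18 e on C8 at the transition state. For the nitrogen end it has a charge of -0.33 e on N7 at the reactant end of the path and a charge of -0.36 e on N7 at the transition state.

Now your question: how high is the barrier? Barriers are counted from the minimum at the reactant end of the path; unless something else is named they are given in electronic energy, in the gas phase, at B3LYP-D3(BJ)/def2-TZVP//B3LYP-D3(BJ)/def2-SVP. In the calculation, on the geometries optimised at B3LYP-D3(BJ)/def2-SVP, the saddle point's and those of the minima on both sides, the barrier in electronic energy above the minimum at the reactant end of the path in the gas phase comes to 1.3 kcal/mol at B3LYP-D3(BJ)/def2-SVP, 0.8 kcal/mol at PBE0-D3(BJ)/def2-SVP, 2.3 kcal/mol at ωB97M-V/def2-TZVP, 2.5 kcal/mol at ωB97X-D/6-311+G(d,p) and 1.4 kcal/mol at B3LYP-D3(BJ)/def2-TZVP.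

Does a surrounding continuum alter that picture? As computed, going from the gas phase to a conductor-like polarizable continuum model of acetonitrile at B3LYP-D3(BJ)/def2-SVP, in electronic energy, moves the barrier, counted from the minimum at the reactant end of the path, by 0.8 kcal/mol, which counts as about the same.

And where does the step end? For the closed ring, the calculation gives a -58.0 kcal/mol reaction energy in electronic energy between the minima at the two ends of the path at B3LYP-D3(BJ)/def2-TZVP//B3LYP-D3(BJ)/def2-SVP in the gas phase. With the geometries unchanged, a better level, ωB97M-V/def2-TZVP, gives this step a reaction energy of -67.4 kcal/mol.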